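`CC(C)(c1ccc(Br)cc1)[S@H+:4][SiH2-:1]>>CC(C)(c1ccc(Br)cc1)[S:4][SiH3:1]`

`CC(C)(C1CCCC1)[S@@H+:4][SiH2-:1]>>CC(C)(C1CCCC1)[S:4][SiH3:1]`

Each of the two reactions drawn here, read from left to right, is a shift of a hydrogen from sulfur to silicon in the Lewis adduct of a silylene with a single thiol molecule, the second half of the insertion into the S-H bond, computed in the gas phase.

The single change between the two structures is one group. The 4-bromophenyl member carries a benzene ring with bromine on the ring carbon opposite its point of attachment. The cyclopentyl member carries a saturated ring of five carbons, attached through one of them. All other atoms are drawn alike in the two reactions. Each reactant is an adduct in which the sulfur S4 bears a formal positive charge and three substituents: the hydrogen H4, the silicon Si1 and a carbon that also holds two methyl groups and the changed group. Si1 bears a formal negative charge and two hydrogens of its own. In both reactions one bond forms, Si1-H4, and one breaks, S4-H4. The changed group stands on the carbon bonded to S4, so it sits on neither reacting heavy atom, and that one carbon lies between the group and S4. Each product is a neutral sulfide: uncharged S4 links the same carbon to Si1, which carries three hydrogens as a silyl group.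

No lower barrier is named where the two lie within 1.0 kcal/mol; all barriers here come from one level, B3LYP-D3(BJ)/def2-SVP, in the gas phase; both kinds of energy rest on the geometries computed at B3LYP-D3(BJ)/def2-SVP, and the harmonic frequencies are computed there too; both members' barriers are counted from the reactant at its lowest located minimum; to get the zero-point-corrected energy, the harmonic vibrations' zero-point energy is added to the electronic energy. For the 4-bromophenyl member the barrier in electronic energy is 17.7 kcal/mol, for the cyclopentyl member it is 18.8 kcal/mol; the 4-bromophenyl member's is the lower by 1.1 kcal/mol. In the zero-point-corrected energy the barrier is 15.5 kcal/mol for the 4-bromophenyl member and 16.6 kcal/mol for the cyclopentyl member: the two lie 1.1 kcal/mol apart, and the 4-bromophenyl member has the lower barrier. With the change of the kind of energy the 4-bromophenyl member's barrier moves by -2.2 kcal/mol and the cyclopentyl member's by -2.2 kcal/mol: taken as the cyclopentyl member's barrier less the 4-bromophenyl member's, the gap is +1.1 kcal/mol before the change and after, the same to the tenth. Across 123 counted pairs of 117 reactions in this class, barriers move by 2.3 kcal/mol in the median, gaps by 0.1 kcal/mol, each taken without its sign; in eight of ten pairs the gap moves by 0.2 kcal/mol at most; of the 50 pairs whose gap is called in electronic energy, the order in the zero-point-corrected energy is the same in 49, the reverse in none and too close to call in 1; this pair is one of those counted. Turning to a further pair of the class, what the gap is in electronic energy serves as the estimate in the zero-point-corrected energy, and eight of ten stay within 0.2 kcal/mol of that; a single barrier is another matter: its median move, 2.3 kcal/mol, is at least twice the gap's, 0.1 kcal/mol; none of these numbers says how accurate the harmonic treatment is. This pair's own move of the gap, 0.0 kcal/mol, lies within the 0.2 kcal/mol that covers eight cases of ten; the order of the two holds, with the 4-bromophenyl member the lower in electronic energy as in the zero-point-corrected energy.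

How often such an estimate holds was counted on some computed cases of the class; for further cases it may hold less often.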